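`CCC(=O)c1cccc([C:6]#[N+:1][S-:5])c1.Br[C:9]#[CH:8]`

Are C6-C8 and S5-C9 the bonds that have to be made, and does any bond have to break, in the reaction `CCC(=O)c1cccc([C:6]#[N+:1][S-:5])c1.Br[C:9]#[CH:8]>>CCC(=O)c1cccc(-[c:6]2[n:1][s:5][c:9](Br)[cH:8]2)c1`? The step drawn here, read from left to right, is a 1,3-dipolar cycloaddition of a nitrile sulfide to an alkyne.

What stands on the left? One reactant is the nitrile sulfide `CCC(=O)c1cccc([C:6]#[N+:1][S-:5])c1`, a benzene ring with two groups in a meta relation: a propanoyl group, joined to the ring through its ketone carbon, and the nitrile sulfide unit. In that unit C6 is bonded to the ring and triple-bonded to N1, and N1 is bonded to S5. N1 has the formal positive charge and S5 the formal negative one. The other reactant is bromoacetylene `[CH:8]#[C:9]Br`, in which C9 carries the bromine and C8 the hydrogen.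

What stands on the right? The product `CCC(=O)c1cccc(-c2cc(Br)sn2)c1` carries no formal charges, and its benzene ring now bears a five-membered isothiazole ring.

Which bonds are new, and which are gone? C6-C8 and S5-C9 are the two new bonds, and they close the ring that runs C6, N1, S5, C9, C8 and back to C6. No pair of bonded atoms comes apart. C6-N1 is drawn triple on the left and as a ring bond on the right, and the same is true of C8-C9.

What sits at the reacting atoms? The new bond C6-C8 joins the ring-bearing carbon of the nitrile sulfide to the hydrogen-bearing carbon of the alkyne. The new bond S5-C9 joins sulfur to the bromine-bearing carbon, and in the product the bromine stands on C9, directly beside S5. N1 carries no substituent on either side.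

By reaction energy is meant the difference between the separate, relaxed molecules of the two sides; the comparison is of electronic energies in the gas phase; the two levels differ in how the energy is computed, not in the structures: the geometries are those of B3LYP-D3(BJ)/def2-SVP.

This step's reaction energy is -77.8 kcal/mol at B3LYP/def2-SVP and -85.3 kcal/mol at B3LYP-D3(BJ)/def2-SVP; the shift is -7.5 kcal/mol.

Among the 396 steps counted for this class, the median shift is -8.8 kcal/mol and eight of ten fall between -10.6 kcal/mol and -7.0 kcal/mol; this step, one of those counted, lies inside that span.

For a further step in this class, take 8.8 kcal/mol off the value at B3LYP/def2-SVP, and the result estimates that step's reaction energy at B3LYP-D3(BJ)/def2-SVP, usually to within 1.8 kcal/mol (how far that span reaches from its median); that margin is on the change of level alone.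

For this step the rule yields -77.8 kcal/mol less 8.8 kcal/mol, that is -86.6 kcal/mol; at B3LYP-D3(BJ)/def2-SVP the calculation gives -85.3 kcal/mol, 1.3 kcal/mol away, inside the margin.

How often such an estimate holds was counted on some computed cases of the class; for further cases it may hold less often.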